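Look first at what sits on the reacting atoms. The dipole is `COc1ccc([CH:8]=[N+:7]=[N-:9])cc1`: C8 bears one hydrogen and the methoxy-substituted phenyl ring, N7 is the central nitrogen, and N9 is the terminal nitrogen with nothing attached to it. The partner is `C[C:6]#[CH:5]`: C6 bears the methyl group and C5 bears only a hydrogen. Both ends of each molecule differ, and that gives you a fork.

Which bonds does each path make? On the substituted carbon at nitrogen path, C8-C5 forms and N9-C6 forms, giving `COc1ccc([C@@H:8]2[CH:5]=[C:6](C)[N:9]=[N:7]2)cc1`. On the substituted carbon at carbon path, C8-C6 forms and N9-C5 forms, giving `COc1ccc([C@H]2N=NC=C2C)cc1`. In both cases the reacting atoms form a ring of five atoms at the transition state.

What would you say from the drawings alone? The forecaster reasoned that the methoxy group pushes electron density toward C8 and makes it the nucleophilic end of the dipole. It reasoned that C8 would seek out the hydrogen-bearing C5, and that the small unsubstituted N9 would take C6. The forecaster thought that the rival path would pair the two substituted ends and suffer from a mismatch of orbital coefficients. The forecaster expected that the substituted carbon at nitrogen path would have the lower barrier, by a margin that it judged to be clear.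

One convention before any energy: the level is ωB97M-V/def2-TZVP//B3LYP-D3(BJ)/def2-SVP in the gas phase and the energies are given in electronic energy, unless something else is named; a barrier is counted from the separated molecules. Now the two barriers: the blind forecast that the substituted carbon at nitrogen path would have the lower barrier does not hold: the barrier in electronic energy above the separated molecules at ωB97M-V/def2-TZVP//B3LYP-D3(BJ)/def2-SVP in the gas phase on the substituted carbon at nitrogen path, 16.9 kcal/mol, and that on the substituted carbon at carbon path, 17.3 kcal/mol, are about the same.

Put as a difference, the barrier in electronic energy above the separated molecules at ωB97M-V/def2-TZVP//B3LYP-D3(BJ)/def2-SVP in the gas phase of the substituted carbon at carbon path and that of the substituted carbon at nitrogen path lie 0.4 kcal/mol apart, which counts as about the same. The geometry's own level can be asked the same thing, and there the barrier in electronic energy above the separated molecules at B3LYP-D3(BJ)/def2-SVP in the gas phase on the substituted carbon at nitrogen path, 13.5 kcal/mol, and that on the substituted carbon at carbon path, 13.9 kcal/mol, are about the same. What about the energy released on closing the ring? In the calculation, the reaction energy in electronic energy between the separate, relaxed molecules of the two sides at ωB97M-V/def2-TZVP//B3LYP-D3(BJ)/def2-SVP in the gas phase on the substituted carbon at nitrogen path, -53.6 kcal/mol, and that on the substituted carbon at carbon path, -53.3 kcal/mol, are about the same.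

Next you want to see what the two saddle points look like, and for that you need one more definition: by bond order is meant the Wiberg bond order in the IAO basis, by charge the IAO charge, at B3LYP-D3(BJ)/def2-SVP. Where on the way do they lie? Here the transition state is early in both paths. Take the new bonds one path at a time. On the one side, C8-C5 stands at 30% of its change in bond order at the transition state of the substituted carbon at nitrogen path, and N9-C6 stands at 23% of its change in bond order. On the other side, C8-C6 stands at 29% of its change in bond order at the transition state of the substituted carbon at carbon path, and N9-C5 stands at 26% of its change in bond order. For that second pair the computed bond orders say that at the transition state of the substituted carbon at carbon path, C8-C6 and N9-C5 are about equally far along.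

And the charge on the carbon end of the dipole? For this atom, the charge on C8 at the transition state of the substituted carbon at nitrogen path, -0.11 e, and that at the transition state of the substituted carbon at carbon path, -0.13 e, are about the same. On the alkyne, the optimised saddle point has a charge of -0.26 e on C5 at the transition state of the substituted carbon at nitrogen path and a charge of -0.04 e on C6. Its rival shows a charge of -0.26 e on C5 at the transition state of the substituted carbon at carbon path and a charge of -0.05 e on C6.

That leaves the verdict on the fork: the substituted carbon at nitrogen path and the substituted carbon at carbon path lie too close to name a winner.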